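`N#Cc1ccc([C:4]#[N+:1][S-:3])cc1.C[C:7]#[C:5]Br`

The reacting carbon C4 carries a benzene ring, and that ring bears a cyano group para to C4; on the other partner, C5 carries a bromine atom and C7 a methyl group. The step as drawn is `N#Cc1ccc([C:4]#[N+:1][S-:3])cc1.C[C:7]#[C:5]Br>>C[c:7]1[s:3][n:1][c:4](-c2ccc(C#N)cc2)[c:5]1Br`. As drawn, from left to right, this step is a 1,3-dipolar cycloaddition of a nitrile sulfide to an alkyne.

The left-hand molecule, `N#Cc1ccc([C:4]#[N+:1][S-:3])cc1`, holds a three-atom unit with C4 and S3 at its ends and N1 at its centre. C4 is triple-bonded to N1, and N1 is single-bonded to S3, with a formal positive charge on N1 and a formal negative charge on S3. The second molecule, `C[C:7]#[C:5]Br`, is an alkyne in which C5 and C7 are joined by a triple bond. The product, `C[c:7]1[s:3][n:1][c:4](-c2ccc(C#N)cc2)[c:5]1Br`, is a neutral isothiazole, a five-membered ring of S3, N1, C4, C5 and C7 that carries no formal charge on N1 or S3. Two bonds are new on the product side: C4-C5 forms between one end of the three-atom unit and the bromine-bearing alkyne carbon, and S3-C7 forms between the other end and the methyl-bearing alkyne carbon. N1 takes part in neither new bond. C4-N1 and C5-C7, triple as drawn on the left, are ring bonds on the right. The new connections place the bromine-bearing carbon next to the carbon with the benzene ring, and the methyl-bearing carbon next to sulfur. The opposite pairing of the ends, with sulfur on the bromine-bearing carbon, is absent from the drawing.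

The energies are electronic, in the gas phase; each reaction energy is taken between the separate, relaxed molecules of the two sides; one set of geometries, optimised at B3LYP-D3(BJ)/def2-SVP, serves both levels. This step's reaction energy reads -82.8 kcal/mol at B3LYP-D3(BJ)/def2-SVP and -81.1 kcal/mol at B3LYP-D3(BJ)/def2-TZVP; the shift is +1.7 kcal/mol. Over 396 counted steps of this class, shifts run from +1.8 kcal/mol to +4.3 kcal/mol in eight cases of ten, with a median of +3.0 kcal/mol; this step, one of those counted, lies under that span. For a further step of this class, the class's rule gives its reaction energy at B3LYP-D3(BJ)/def2-TZVP as the one at B3LYP-D3(BJ)/def2-SVP plus 3.0 kcal/mol; the margin is 1.3 kcal/mol (how far the span above reaches from its median); the margin is on the shift between the two levels alone, not on how accurate either level is. Applied to this step, the rule turns -82.8 kcal/mol into -79.8 kcal/mol (plus 3.0 kcal/mol); at B3LYP-D3(BJ)/def2-TZVP the calculation gives -81.1 kcal/mol; the difference, 1.3 kcal/mol, is inside the margin; a step beyond the span's end nearer the median can still lie inside the margin, which is the span's longer side. This step's reaction energy is better taken from ωB97M-V/def2-TZVP, which on the same geometries gives -91.2 kcal/mol.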